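How high is the barrier when the amide unit in these two molecules turns over? Before any figure, look at what is drawn: case A, `CCN(c1[c:3]([NH:1][C:5]([CH:6]2CCCCC2)=[O:2])[cH:7]cc(n1)N(CC)CC)CC`, and case B, `[NH:11]([C:10](C)=[O:9])[c:12]1ncnc(N2CCC[C@@H](NC(=O)c3cccc(c3)C(F)(F)F)C2)c1-c1ccccc1`. OrbMol v2 (a neural network potential) gave both energies and geometries. Put a finger on the carbonyl carbon in each drawing and walk along its bonds. In both, that carbon holds an oxygen and is bonded to a nitrogen, and the nitrogen holds one hydrogen and one aromatic ring carbon. That shared unit is the place to watch. The neighbours are where the drawings part. In case A, C5 carries a cyclohexane ring through C6, while C3 sits in a pyridine ring, with hydrogen-bearing C7 on one side and a carbon wearing a diethylamino group on the other. In case B, C10 carries a methyl group, while C12 sits in a pyrimidine ring, with a ring nitrogen on one side and a carbon wearing a phenyl group on the other. In each the step is a rotation around the bond from carbon to nitrogen of an N-aryl amide. Further out, case A has a second diethylamino group on the pyridine ring, beside the ring nitrogen, and case B has a piperidine ring on its pyrimidine, joined through its nitrogen and bearing a further amide that leads to a benzene ring with a trifluoromethyl group. The molecules differ in more than the groups beside the axis. Take case A first and keep your eye on the two atoms hanging from N1. At the outset H1 of case A stands on the side of O2, and at the finish C3 does. At the outset the torsion O2-C5-N1-H1 of case A is about 5°, at the top 65°, at the finish about -175°. The torsion angle O2-C5-N1-C3 of case A goes from about 170° at the outset to -57° at the top and to about 0° at the finish. Between those ends comes the crest of the path. At the top H1 and C3 of case A straddle the carbonyl plane and lean toward O2. At the top C5-N1 of case A comes to 1.45 Å; it is 1.37 Å at the outset and 1.37 Å at the finish. The total of the bond angles around N1 of case A goes from 359° at the outset to about 335° at the top and to 360° at the finish. Now look beyond the axis, at the bonds on either side. C3-N1 of case A turns as well on the way. At the top the twist about C3-N1 (zero when flat) of case A comes to about 25°; it is about 75° at the outset and about 75° at the finish. A turn about C5-C6 of case A comes with the motion. C5-C6 of case A is 1.52 Å at the outset, 1.51 Å at the top and 1.52 Å at the finish. Now for the figures you asked about. The scale is gas-phase electronic energy, from the starting form. The path asks for a climb of 17.8 kcal/mol to the saddle point for case A. One starting conformer of each molecule was followed. The end of case A lies 2.0 kcal/mol above the start. That leaves a barrier of 15.8 kcal/mol for the way back of case A. Turn to case B and the atoms on N11. At the outset H11 of case B stands on the side of O9, and at the finish C12 does. At the top C10-N11 of case B comes to 1.46 Å; it is 1.40 Å at the outset and 1.40 Å at the finish. A turn about N11-C12 of case B comes with the motion. Here the figure is a barrier of 11.8 kcal/mol for case B. The second minimum of case B sits 5.5 kcal/mol above the first. OrbMol v2 mimics ωB97M-V in def2-TZVPD. Now the paths themselves. A single way over the top was computed for each molecule, and more may exist. Finally, set the two climbs side by side. From case B to case A the barrier goes up by 6.0 kcal/mol.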